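`COC(=O)O[C:3]1=[CH:5][CH:9]=[CH:4][C@H:8]1[SiH3:2]>>COC(=O)O[C@:3]1([SiH3:2])[CH:5]=[CH:9][CH:4]=[CH:8]1`

`CO[C:3]1=[CH:5][CH:9]=[CH:4][C@@H:8]1[SiH3:2]>>CO[C@@:3]1([SiH3:2])[CH:5]=[CH:9][CH:4]=[CH:8]1`

Read from left to right, both reactions drawn here are of one class: each is a [1,5]-sigmatropic shift of a silyl group around a cyclopentadiene ring.

The two reactants differ in one group, the one on C3: the methoxycarbonyloxy member carries there an oxygen joined to a carbonyl carbon that bears a methoxy group, and the methoxy member carries a methoxy group, an oxygen joined to a methyl carbon. Each reactant is built on a five-membered carbon ring with two double bonds and one saturated ring atom. That saturated atom is C8, which carries one hydrogen and the silyl group with its silicon, Si2. The ring runs C3, C5, C9, C4, C8, with double bonds between C3 and C5 and between C9 and C4. In both members Si2-C8 breaks and Si2-C3 forms. In the ring, C3-C5 drops to a single bond and C9-C4 drops to a single bond, while C5-C9 rises to a double bond and C8-C4 rises to a double bond. The varied group stands directly on C3, the atom that gains the bond to silicon, and C3 is bonded to C8, the atom that loses it. Each product is a cyclopentadiene in which C3 is the saturated ring atom, holding the silyl group and the oxygen of the varied group, while C8 carries its hydrogen alone.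

A barrier means, for both members, the height above the reactant at its lowest located minimum; both kinds of energy are computed on one set of geometries, optimised at B3LYP-D3(BJ)/def2-SVP, with the harmonic frequencies from there; every barrier below is computed at B3LYP-D3(BJ)/def2-SVP in the gas phase; a gap is called only where it is larger than 1.0 kcal/mol; for the free energies every molecule counts as an ideal gas at 1 atm and 298.15 K.

In electronic energy the calculation gives 16.5 kcal/mol for the methoxycarbonyloxy member and 20.9 kcal/mol for the methoxy member: the two lie 4.4 kcal/mol apart, and the methoxycarbonyloxy member has the lower barrier.

In free energy, the methoxycarbonyloxy member has a barrier of 17.8 kcal/mol and the methoxy member one of 21.2 kcal/mol; the gap is 3.4 kcal/mol, and the lower barrier is the methoxycarbonyloxy member's.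

Going from electronic energy to free energy, the barrier of the methoxycarbonyloxy member moves by +1.3 kcal/mol, that of the methoxy member by +0.3 kcal/mol; taken as the methoxy member's barrier less the methoxycarbonyloxy member's, the gap is +4.4 kcal/mol in electronic energy and +3.4 kcal/mol in free energy, a move of 1.0 kcal/mol.

Over 132 counted pairs, made of 107 reactions of this class, barriers move by 0.5 kcal/mol in the median, gaps by 0.3 kcal/mol, each taken without its sign; in eight of ten pairs the gap moves by 0.6 kcal/mol at most; of the 98 pairs whose gap is called in electronic energy, the order in free energy is the same in 93, the reverse in none and too close to call in 5; the count takes in this pair too.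

When a further pair of the class is taken up, the gap in electronic energy stands for the gap in free energy, give or take 0.6 kcal/mol in eight cases of ten; a barrier by itself moves by 0.5 kcal/mol in the median, more than a gap (0.3 kcal/mol) but less than twice as far; these numbers leave aside how near the harmonic treatment comes to the truth.

For this pair the gap's move is 1.0 kcal/mol: beyond the 0.6 kcal/mol that covers eight cases of ten; the order of the two holds, with the methoxycarbonyloxy member the lower in electronic energy as in free energy.

How often such an estimate holds was counted on some computed cases of the class; for further cases it may hold less often.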